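Reading `CC(=O)[C:8]#[N+:1][O-:9].CCOC(=O)[C:6]#[CH:4]>>CCOC(=O)[c:6]1[o:9][n:1][c:8](C(C)=O)[cH:4]1`, the bonds to make are C8-C4 and O9-C6, and the triple bonds that must give way are C8-N1 and C4-C6. As drawn, from left to right, this step is a 1,3-dipolar cycloaddition of a nitrile oxide to an alkyne.

Take the two molecules in turn. The nitrile oxide, `CC(=O)[C:8]#[N+:1][O-:9]`, has an acetyl group on its carbon: C8 bears that group and is triply bonded to N1, N1 bears the formal plus charge, and O9, joined to N1 by a single bond, bears the formal minus charge. The alkyne, `[CH:4]#[C:6]C(=O)OCC`, is ethyl propiolate: C6 bears the ethyl ester group, and C4 is the terminal alkyne carbon with its one hydrogen.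

The reacting ends of the nitrile oxide are C8 and O9, and those of the alkyne are C4 and C6. As drawn, C8 pairs with C4, the carbon with the hydrogen, and O9 pairs with C6, the carbon with the ester group. Nothing breaks outright. C8-N1 drops to a double bond, C4-C6 drops to a double bond, and N1-O9 is a single line in both structures. At the saddle point the reacting atoms form a ring of five atoms.

The product, `CCOC(=O)[c:6]1[cH:4][c:8](C(C)=O)[n:1][o:9]1`, is an isoxazole. Its new ring runs C6, O9, N1, C8, C4 and back to C6; C6 keeps the ester group, C8 keeps the acetyl group, C4 keeps its hydrogen, and the formal charges on N1 and O9 are gone.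

On geometries from B3LYP-D3(BJ)/def2-SVP throughout: electronic energies in the gas phase, with barriers from the separated molecules. This step's barrier reads 3.9 kcal/mol at B3LYP-D3(BJ)/def2-SVP and 6.4 kcal/mol at B3LYP-D3(BJ)/def2-TZVP, a move by +2.5 kcal/mol. Of its class 111 steps are computed alike: for them that move has a median of +2.8 kcal/mol, and eight of ten lie between +2.2 kcal/mol and +3.8 kcal/mol: this step lies inside that span. In eight of ten or more of these steps the class's median, added to the barrier at B3LYP-D3(BJ)/def2-SVP, gave the barrier at B3LYP-D3(BJ)/def2-TZVP to within 1.0 kcal/mol: on a next step of the class computed alike allow for that much. This step's own sum, 6.7 kcal/mol, misses its barrier at B3LYP-D3(BJ)/def2-TZVP by 0.3 kcal/mol: within the allowance; without the median added the miss is 2.5 kcal/mol; this step is itself among the 111 steps counted.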